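The forecaster thought at once of a five-membered ring that should close in a single event, the diazo compound offering its carbon and its terminal nitrogen and the alkyne offering its two triple-bonded carbons.

Who is who? In the calculation partner A is `COC(=O)[C:7](C#N)=[N+:3]=[N-:4]`, which bears N3, N4 and C7, and partner B is `C[C:8]#[C:6]OC`, which bears C6 and C8. As drawn, C7 carries an ester group and a cyano group. C6 carries a methoxy group and C8 a methyl group. Two bonds form, C7-C6 and N4-C8, and the product is a ring of five atoms.

Which contact would count for more? The forecaster reasoned that the ester and cyano groups would pull density out of the dipole and leave N4 as an electrophilic site. It reasoned that the methoxy oxygen would push density across the triple bond onto C8. The forecaster concluded that the attack of C8 on N4 should be the main interaction. The contact between C7 and C6 was expected to remain the longer of the two at the saddle point, since the forecaster judged both atoms the less reactive ends of their molecules.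

How high a climb, and where along the way? The forecaster argued that such a matched pair should meet a low barrier. It expected the favourable frontier interaction to be reached before the geometry had reorganised, so the saddle point should come early.

Now the geometry of the saddle point, where the reacting atoms form a ring of five. The optimised structure has an N4-C8 distance of 2.21 Å at the transition state. For this nitrogen-carbon contact, the forecast of 2.20 Å for N4-C8 is 0.01 Å shorter than the calculated value and counts as a hit.

The carbon-carbon contact comes next. The same structure shows a C7-C6 distance of 2.26 Å. The forecast of 2.60 Å for C7-C6 is 0.34 Å longer than the calculated value.

How far have the bonds come? A convention is needed here: charges are IAO charges and bond orders are Wiberg bond orders in the IAO basis, at B3LYP-D3(BJ)/def2-SVP. By this count C7-C6 has made 27% of its change in bond order at the transition state, and N4-C8 has made 26% of its change in bond order. Set side by side, the bond order of C7-C6 at the transition state, 0.26, and that of N4-C8, 0.29, are about the same. Along the whole way along the path the bonds change in one stage. On the position of the saddle point, the blind forecast that the transition state would be early holds: this is an early transition state.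

What do the frontier orbitals show? Between the two molecules, the gap from the HOMO of partner A to the LUMO of partner B at B3LYP-D3(BJ)/def2-SVP, 8.9 eV, is larger than the gap from the HOMO of partner B to the LUMO of partner A at B3LYP-D3(BJ)/def2-SVP, 3.2 eV. The transfer of charge appears as a net charge of -0.01 e on partner A at the transition state and a net charge of 0.01 e on partner B at the transition state.

Last, the energies. Their convention is stated once: the level is ωB97M-V/def2-TZVP//B3LYP-D3(BJ)/def2-SVP in the gas phase and the energies are given in electronic energy, unless something else is named; a barrier is counted from the complex of the two partners. The ring closure comes with a reaction energy in electronic energy between the minima at the two ends of the path at ωB97M-V/def2-TZVP//B3LYP-D3(BJ)/def2-SVP in the gas phase that comes to -43.3 kcal/mol. The climb to the saddle point is found as a barrier in electronic energy above the complex of the two partners at ωB97M-V/def2-TZVP//B3LYP-D3(BJ)/def2-SVP in the gas phase that comes to 28.0 kcal/mol. Here the blind forecast of 13.0 kcal/mol for the barrier in electronic energy above the complex of the two partners at ωB97M-V/def2-TZVP//B3LYP-D3(BJ)/def2-SVP in the gas phase lies 15.0 kcal/mol under the calculated value.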